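What does the barrier of this methyl shift on a five-membered ring come to in two kinds of calculation, and what can I carry from that to a next step of its sort?

Start with the drawing, `Cc1n[n:8][c:9]([CH3:5])o1>>Cc1n[n:8]([CH3:5])[c-:9][o+]1`: the methyl carbon C5 sits on ring carbon C9, and the ring neighbours of C9 are N8, which bears no group, and the ring oxygen. The class of this step gathers steps that start from one molecule, drawn from two public data sets and recomputed alike, in each of which, as here, a carbon-nitrogen bond forms and a carbon-carbon bond breaks. The sorting looks at the changing bonds and at which of them share an atom, at nothing beyond in the molecule; the members hold up to 10 non-hydrogen atoms.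

The reactant is a neutral dimethyl oxadiazole: a five-membered ring of two carbons, two adjacent nitrogens and one oxygen, with a methyl group on each carbon and no formal charge on any atom. Two bonds change in this step, and C5 is the atom they share. C5-C9 breaks and C5-N8 forms. The two ring atoms involved are directly bonded to each other, which makes this a shift of the methyl group to the neighbouring position in the ring. The product is an isomer of the reactant. Its new bond is C5-N8, and N8 now bears the methyl group. C9 now bears no group and no hydrogen, and it is drawn with a negative formal charge, while the ring oxygen is drawn with a positive one.

Barriers from the minimum at the reactant end of the path, in electronic energy, in the gas phase, on geometries optimised at B3LYP-D3(BJ)/def2-SVP. -3.9 kcal/mol: by so much this step's barrier moves from B3LYP-D3(BJ)/def2-SVP, 90.8 kcal/mol, to ωB97M-V/def2-TZVP, 86.9 kcal/mol. In its class, 297 steps computed alike, the same change comes to -1.9 kcal/mol in the median and to between -5.2 kcal/mol and +5.7 kcal/mol in eight of ten: this step lies inside that span. A median move of -1.9 kcal/mol is less than the scatter around it: the allowance counts for more than the median; the barrier at ωB97M-V/def2-TZVP of a next step computed alike is estimated by its barrier at B3LYP-D3(BJ)/def2-SVP with the class's median added, give or take 7.6 kcal/mol: of the steps counted, eight of ten or more bear that out. This step's own barriers, 90.8 kcal/mol at B3LYP-D3(BJ)/def2-SVP and 86.9 kcal/mol at ωB97M-V/def2-TZVP, differ by 3.9 kcal/mol; adding the median gives 88.9 kcal/mol and leaves 2.0 kcal/mol: within the allowance. The 297 steps counted include this step.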